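Let me start with what both paths share. Both begin from the same two molecules: the diene `C[c:5]1o[c:7](C)[cH:8][cH:3]1` and the dienophile `O=C(C(F)(F)F)[CH:9]=[CH2:1]`. I read the change off the drawing: `C[c:5]1o[c:7](C)[cH:8][cH:3]1.O=C(C(F)(F)F)[CH:9]=[CH2:1]>>C[C@:5]12O[C@:7](C)([CH:8]=[CH:3]1)[C@@H:9](C(=O)C(F)(F)F)[CH2:1]2`. Two bonds form, C5-C1 and C7-C9. I write the pairing down: C5 goes to C1, C7 goes to C9. C1 is the methylene end of the dienophile, and C9 carries the trifluoroacetyl group. C5 and C7 each carry a methyl group, and both are bonded to the ring oxygen. In the diene that ring has five atoms. C3 and C8 are the diene's two inner carbons. The oxygen stays on C5 and C7 and ends up as a bridge across a new ring of six carbons.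

Now the other bonds. C5-C3 drops to a single bond. C8-C7 drops to a single bond. C3-C8 rises to a double bond. C1-C9 drops to a single bond.

So where is the fork? The atoms and the bonds are identical on both paths. The paths differ by name. Exo gives `C[C@@:5]12[CH:3]=[CH:8][C@@:7](C)(O1)[C@@H:9](C(=O)C(F)(F)F)[CH2:1]2`, and endo gives `C[C@:5]12[CH:3]=[CH:8][C@:7](C)(O1)[C@@H:9](C(=O)C(F)(F)F)[CH2:1]2`. On the exo path the trifluoroacetyl group points away from the diene's two inner carbons; on the endo path it points towards them. In both transition states the reacting atoms form a ring of six atoms. Both are s-cis as well: the carbonyl group on C9 has its oxygen on the same side of its bond to C9 as the double bond C1-C9.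

Three questions stand open for me. How far has each new bond come at each transition state? How high is each barrier? What separates the two transition states?

I need my terms fixed before I judge progress. Bond orders are Wiberg bond orders in the IAO basis and charges are IAO charges, at B3LYP-D3(BJ)/def2-SVP.

Exo goes first. The optimised structure has C5-C1 at 1.88 Å and C7-C9 at 2.63 Å at the exo transition state. Which of the two bonds has come further? At the exo transition state, C5-C1 is further along than C7-C9.

Now I turn to endo. Its saddle point shows C5-C1 at 1.90 Å and C7-C9 at 2.68 Å at the endo transition state. I ask the same question on this path. C5-C1 is further along than C7-C9 at the endo transition state. And where do these saddle points stand between the two ends of the reaction? The transition state is early in both paths.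

On to the heights. The level here is ωB97M-V/def2-TZVP//B3LYP-D3(BJ)/def2-SVP in the gas phase and the kind of energy electronic energy, save where another is named; a barrier is measured from the separated molecules. I set the two barriers side by side. Going from the endo path to the exo path raises the barrier in electronic energy above the separated molecules at ωB97M-V/def2-TZVP//B3LYP-D3(BJ)/def2-SVP in the gas phase by 2.0 kcal/mol, from 9.4 kcal/mol to 11.4 kcal/mol. That brings me to the verdict: the endo path is favoured over the exo path, of the paths computed.

What sets the two transition states apart? I take C7-C9 across the two paths. C7-C9 at the endo transition state, 2.68 Å, is longer than that bond at the exo transition state, 2.63 Å. Next I check the other new bond and the charges on the carbons that are bonding. The two paths are about the same in the C5-C1 distance, the charge on C5, the charge on C7, the charge on C1 and the charge on C9, all at the transition state.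

And the two products? The reaction energy in electronic energy between the separate, relaxed molecules of the two sides at ωB97M-V/def2-TZVP//B3LYP-D3(BJ)/def2-SVP in the gas phase on the endo path, -15.0 kcal/mol, and that on the exo path, -14.6 kcal/mol, are about the same.

One comparison remains, and I set it beside the gap. The barrier in electronic energy above the separated molecules at B3LYP-D3(BJ)/def2-SVP in the gas phase on the exo path, 6.1 kcal/mol, is higher than that on the endo path, 3.8 kcal/mol.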